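Four bonds to hydrogen have to change in `[H]/N=[CH:4]/[CH3:8].O=C[CH:9]=[CH2:1]>>N=[C:4]=[CH2:8].O=C[CH2:9][CH3:1]`: H4-C9 and H8-C1 form, while C4-H4 and C8-H8 break. Its class: steps of two public data sets, computed anew, in which bonds between the same elements form, break and change their order in the same pattern. One of the two molecules, `[H]/N=[CH:4]/[CH3:8]`, is an imine. Its nitrogen carries one hydrogen and a double bond to C4. C4 bears H4 as its one hydrogen and is joined by a single bond to the methyl carbon C8, and H8 is one of the three hydrogens on C8. The other molecule, `[CH2:1]=[CH:9]C=O`, is an unsaturated aldehyde, acrolein. Its terminal carbon C1 is a methylene end with two hydrogens, double-bonded to C9, and C9 bears one hydrogen and the formyl group. No formal charge is drawn on any atom, and neither molecule holds a ring. The step hands two hydrogens from the imine to the aldehyde: H4 passes from C4 to C9, and H8 passes from C8 to C1. The two hydrogens leave neighbouring carbons and arrive on neighbouring carbons. No bond between heavy atoms of the two molecules forms, and two separate molecules leave the step as two entered it. At the saddle point the reacting atoms form a ring of six atoms: C4, H4, C9, C1, H8 and C8. C8-C4 rises to a double bond, and C9-C1 drops to a single bond. The carbon-nitrogen double bond at C4 and the carbon-oxygen double bond of the formyl group are drawn unchanged on both sides. The products are `[CH2:8]=[C:4]=N`, a ketenimine whose C4 now bears two double bonds, one to nitrogen and one to C8, and `[CH3:1][CH2:9]C=O`, propanal, whose C9 now bears the former H4 and whose C1, a methyl carbon, bears the former H8. Gas phase, electronic energies, barriers from the separated molecules; the geometries come from B3LYP-D3(BJ)/def2-SVP. At M06-2X/def2-TZVP this step's barrier is 59.6 kcal/mol, at ωB97M-V/def2-TZVP 60.7 kcal/mol: a move by +1.1 kcal/mol. Among the 71 steps of its class computed alike the median move is +0.4 kcal/mol; between -0.2 kcal/mol and +1.1 kcal/mol lie eight of ten: this step lies at the upper edge of that span. The class's median move, +0.4 kcal/mol, is small: what counts on a next step of this class computed alike is the allowance: the barrier at M06-2X/def2-TZVP with the median added came within 0.7 kcal/mol of the barrier at ωB97M-V/def2-TZVP in eight of ten or more of these steps. For this step too the sum came within the allowance: 60.0 kcal/mol, 0.7 kcal/mol from its barrier at ωB97M-V/def2-TZVP; with nothing added the two barriers lie 1.1 kcal/mol apart; this step is itself among the 71 steps counted.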